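`[CH2:3]=[C:9]1C(C[C@H]2[C@@H]3C(CCC[C@@]2(C)[C@@H]31)(C)C)=O.C[C:6](C)C`

We begin at the whiteboard with the bonds C3-C6 and C3-C9, whose atoms carry labels in the drawn step: `[CH2:3]=[C:9]1C(C[C@H]2[C@@H]3C(CCC[C@@]2(C)[C@@H]31)(C)C)=O.C[C:6](C)C>>C1CCC([C@H]2[C@H]3[C@@]1([C@@H]2[C:9]([CH2:3][C:6](C)(C)C)C(C3)=O)C)(C)C`

C3-C6 forms. As drawn, no bond breaks, and C3-C9 becomes single. As drawn, the step is an attack of a carbon radical at the methylene carbon of an alkene that bears a carbonyl group.

Let us look at the groups on these atoms. C3 is the methylene carbon and carries two hydrogens. C9 is a ring carbon, joined to the carbonyl carbon. C6 is the radical carbon of the tert-butyl radical and carries three methyl groups. In the product, C9 is the radical centre, next to the carbonyl group.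

What stands open for us? How long is the new bond at the transition state? How far has the alkene bond stretched there? How high is the barrier, and where does the step come to rest?

We take the new bond now. We find C3-C6 measuring 2.37 Å in the transition structure, and beside it we write C3-C6 at 1.55 Å at the product end.

Next we turn to the alkene bond and write C3-C9 at 1.33 Å at the start of the path. Then comes C3-C9 at 1.35 Å at the saddle point, and then C3-C9 at 1.49 Å in the path's last minimum.

Now we turn to the energies: gas-phase electronic energy is meant, measured from the partners' complex. Both energies and geometries were taken from OrbMol v2 (a neural network potential).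

So how high is the climb? For this addition we have a barrier of 2.2 kcal/mol. The barrier is counted from one arrangement and conformer of the partners, and a lower one is not ruled out.

And where does the step come to rest? We close the board with a -30.8 kcal/mol reaction energy between the path's two minima. The potential stands in for ωB97M-V/def2-TZVPD.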